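Two small molecules stand on the left, and the groups at their reacting atoms can be read straight off the drawing: `OC(O)[OH:2].C=[CH:1][CH:6]=O>>O=[CH:6][O:2]C(O)O.C=[CH2:1]`. The steps classed with this one are steps that start from two molecules, taken from a public data set and computed anew; they share one pattern of bonds with it: a carbon-hydrogen bond forms, a carbon-oxygen bond forms, a carbon-carbon bond breaks and a hydrogen-oxygen bond breaks. The sorting looks at the changing bonds and at which of them share an atom, at nothing beyond in the molecules; the members hold up to 10 non-hydrogen atoms.

One molecule, `OC(O)[OH:2]`, is a single carbon carrying three hydroxyl groups and one hydrogen. O2 is the oxygen of one of those hydroxyl groups and H2 is its hydrogen, and the two other hydroxyl groups sit on the carbon next to O2. The other molecule, `C=[CH:1][CH:6]=O`, is a three-carbon aldehyde. C6 is its carbonyl carbon, with a double bond to oxygen and one hydrogen of its own. C1 is the neighbouring carbon, held to C6 by a single bond, and it carries one hydrogen and a double bond to a terminal methylene group. Four bonds change: O2-H2 breaks, C6-C1 breaks, H2-C1 forms and O2-C6 forms. At the saddle point O2, H2, C1 and C6 make up a ring of four atoms. The right side holds a formate ester, `O=[CH:6][O:2]C(O)O`, in which C6 now bears O2 in place of C1, and ethylene, `C=[CH2:1]`, in which C1 now bears the former H2 in place of C6.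

Electronic energies in the gas phase, barriers from the separated molecules; both levels on geometries from B3LYP-D3(BJ)/def2-SVP. This step's barrier reads 59.8 kcal/mol at B3LYP/def2-SVP and 55.2 kcal/mol at B3LYP-D3(BJ)/def2-SVP, a move by -4.6 kcal/mol. The class's own record, 69 steps computed alike: a median move of -4.2 kcal/mol, eight of ten from -5.2 kcal/mol to -3.4 kcal/mol: this step lies inside that span. The barrier at B3LYP-D3(BJ)/def2-SVP of a next step computed alike is estimated by its barrier at B3LYP/def2-SVP with the class's median added, give or take 1.0 kcal/mol: the sum lay that near in eight of ten or more of the steps counted. Left as it stands, this step's 59.8 kcal/mol at B3LYP/def2-SVP lies 4.6 kcal/mol from its barrier at B3LYP-D3(BJ)/def2-SVP; once the median is added the distance is 0.4 kcal/mol (the sum: 55.6 kcal/mol): within the allowance. This step belongs to the 69 steps counted.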